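`CCCc1cccc[c:2]1[O:4][C:6](C)=[S:1]>>CCCc1cccc[c:2]1[S:1][C:6](C)=[O:4]`

`C[C:6](=[S:1])[O:4][c:2]1ccccc1Oc1ccccc1>>C[C:6]([S:1][c:2]1ccccc1Oc1ccccc1)=[O:4]`

One class holds both reactions shown: taken from left to right as drawn, either one is a 1,3 shift of an aryl group from oxygen to sulfur in O-aryl thiono compounds.

One group separates the two structures: where the propyl member carries a propyl group on its benzene ring, the phenoxy member carries a phenoxy group, an oxygen atom that links a second benzene ring. On the left-hand side of each reaction stands a thionoester: ring carbon C2 is bonded to O4, O4 is bonded to C6, and C6 bears a methyl group and a double bond to S1. On the right-hand side stands a thioester: C2 is bonded to S1, S1 is bonded to C6, and C6 bears the methyl group and a double bond to O4. In both members the C2-S1 bond forms, and the right-hand side has it where the left-hand side has none. The C2-O4 bond breaks and is gone from the right-hand side. Between the same atoms, the O4-C6 bond rises to a double bond and the C6-S1 bond drops to a single bond. The varied group is bonded to the ring carbon next to C2, on both sides of each reaction. It stands on none of the atoms whose bonds change. The propyl group is attached to that ring carbon through a methylene carbon, the phenoxy group through its oxygen atom, which is a different atom from O4.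

The four reaction energies are electronic energies, computed for the gas phase; reaction energies are ranked with their signs, the more negative being the lower, and not ranked at 1.0 kcal/mol or less apart; either member's reaction energy is a difference between the reactant and the product, each at its lowest located minimum: right-hand side less left-hand side; the four numbers rest on the structures optimised at B3LYP-D3(BJ)/def2-SVP. At M06-2X/def2-TZVP the propyl member shows a reaction energy of -9.9 kcal/mol, the phenoxy member one of -11.6 kcal/mol: the phenoxy member is lower in reaction energy by 1.7 kcal/mol. The propyl member has a reaction energy of -11.1 kcal/mol at ωB97M-V/def2-TZVP, the phenoxy member one of -13.3 kcal/mol, so that the phenoxy member lies 2.2 kcal/mol lower. Run the phenoxy member's reaction forwards and the propyl member's backwards, on paper: the energy of that exchange is the phenoxy member's reaction energy less the propyl member's. From M06-2X/def2-TZVP to ωB97M-V/def2-TZVP, -1.2 kcal/mol is the shift of the propyl member's reaction energy and -1.7 kcal/mol that of the phenoxy member's: the difference goes from -1.7 kcal/mol to -2.2 kcal/mol, a change of 0.5 kcal/mol. Within the class (160 counted pairs from 145 reactions), this change of level shifts a reaction energy by 1.3 kcal/mol and the difference within a pair by 0.1 kcal/mol, median sizes; in eight pairs out of ten the difference changes by at most 0.2 kcal/mol; for the 52 pairs that can be ranked at M06-2X/def2-TZVP, the ranking at ωB97M-V/def2-TZVP is the same in 50, reversed in none and too close to call in 2; this pair was itself counted for the class. For one more pair from the class, no correction is applied: the difference at M06-2X/def2-TZVP is taken over at ωB97M-V/def2-TZVP, and eight times out of ten that misses by 0.2 kcal/mol or less; the ranking is kept in 50 of 52 ranked pairs; one reaction energy alone shifts by 1.3 kcal/mol in the median, at least double the 0.1 kcal/mol of a difference; the accuracy of either level is not what these counts test. This pair's own difference changes by 0.5 kcal/mol between the two settings, outside the rule's 0.2 kcal/mol; the phenoxy member stays the lower member, at M06-2X/def2-TZVP and at ωB97M-V/def2-TZVP.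

How often such an estimate holds was counted on some computed cases of the class; for further cases it may hold less often.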